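`O=[c:1]1[o:8][c:4](-c2cccc(-c3cc(F)cc(F)c3)c2)[n:3][s:7]1`

Two bonds have to be broken, C4-O8 and S7-C1, and none has to be made between atoms that start apart: `O=[c:1]1[o:8][c:4](-c2cccc(-c3cc(F)cc(F)c3)c2)[n:3][s:7]1>>O=[C:1]=[O:8].Fc1cc(F)cc(-c2cccc([C:4]#[N+:3][S-:7])c2)c1`. As drawn, from left to right, this step is a loss of carbon dioxide from a 1,3,4-oxathiazol-2-one to a nitrile sulfide. Note to self, walk the ring by its labels: the reactant is a five-membered ring of C1, O8, C4, N3 and S7. C1 carries the exocyclic carbonyl oxygen and is bonded to O8 and S7. O8 bridges C1 and C4, C4 is bonded to N3, and N3 to S7, which closes the ring. Written with localised bonds, C4-N3 is the double bond of the ring, while C1-O8, C4-O8 and S7-C1 are single bonds. C4 is the one ring atom with a carbon substituent. That substituent is a phenyl ring, and at a position meta to C4 this ring carries a second phenyl ring, which has fluorine on both positions meta to the link between the two rings. N3 and S7 bear no substituent. Neither aryl ring holds a reacting atom, and both are drawn the same on each side of the arrow.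

Cutting C4-O8 and S7-C1 opens the ring in two places and splits it into two molecules. One is carbon dioxide: C1-O8 rises to a double bond, and C1 now bears two doubly bonded oxygens. The other is the nitrile sulfide: C4-N3 rises to a triple bond, C4 still bears the aryl group, N3 has a formal positive charge, and S7, now terminal and attached to N3 alone, has a formal negative charge.

Electronic energies in the gas phase, barriers from the reactant at its lowest located minimum; both levels on geometries from B3LYP-D3(BJ)/def2-SVP. At B3LYP-D3(BJ)/def2-SVP this step's barrier is 34.1 kcal/mol, at B3LYP-D3(BJ)/def2-TZVP 33.5 kcal/mol: a move by -0.6 kcal/mol. Its class, 170 steps computed alike, has a median of -0.6 kcal/mol for that change, with eight of ten from -1.0 kcal/mol to -0.3 kcal/mol: this step lies inside that span. A next step of this class computed alike: its barrier at B3LYP-D3(BJ)/def2-SVP plus the class's median, give or take 0.4 kcal/mol, is what to expect at B3LYP-D3(BJ)/def2-TZVP: it held in eight of ten or more of these steps. For this step too the sum came within the allowance: 33.5 kcal/mol, 0.0 kcal/mol from its barrier at B3LYP-D3(BJ)/def2-TZVP; without the median added the miss is 0.6 kcal/mol; this step is one of the 170 steps counted. This step's barrier is better taken from ωB97M-V/def2-TZVP, which on the same geometries gives 41.8 kcal/mol.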